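`C[C@@H:2]1[O:1][O:9][O:7][C@@H:4]1C`

C2 and C4 each carry one methyl group and one hydrogen in the reaction as drawn: `C[C@@H:2]1[O:1][O:9][O:7][C@@H:4]1C>>C[CH:2]=[O:1].C/[CH:4]=[O+:7]/[O-:9]`. The step drawn here, read from left to right, is a cycloreversion of a primary ozonide to a carbonyl oxide and a carbonyl compound. The reactant `C[C@@H:2]1[O:1][O:9][O:7][C@@H:4]1C` is a five-membered ring with two carbons side by side and three oxygens in a chain. C2 is bonded to O1 and C4 to O7, while O9 is the middle oxygen of the chain, between O1 and O7. C2 and C4 are stereocentres as drawn; on the product side neither is one. C4-C2 breaks, and O9-O1 breaks. No bond forms between atoms that were apart in the ring. O1-C2 rises to a double bond in the carbonyl compound `CC=O`. C4-O7 rises to a double bond in the carbonyl oxide `C/[CH:4]=[O+:7]/[O-:9]`. In that molecule O7 carries a formal positive charge and O9, now the end atom, a formal negative charge. By reaction energy is meant the difference between the separate, relaxed molecules of the two sides; the energies are electronic, in the gas phase; the geometries come from B3LYP-D3(BJ)/def2-SVP and stay the same at both levels. The reaction energy of this step is 0.3 kcal/mol at B3LYP-D3(BJ)/def2-SVP, -4.7 kcal/mol at B3LYP-D3(BJ)/def2-TZVP, a shift of -5.0 kcal/mol; the two levels give the reaction energy opposite signs. Within the class, over 31 counted steps, the shift has its median at -5.3 kcal/mol; -6.1 kcal/mol to -4.4 kcal/mol holds eight of ten; this step is among those counted and lies inside that span. On a further step of the class, the class's rule gives its reaction energy at B3LYP-D3(BJ)/def2-TZVP as the one at B3LYP-D3(BJ)/def2-SVP less 5.3 kcal/mol, allowing 0.9 kcal/mol, as far as that span reaches from the median; the margin tells how well the one level can stand in for the other in this class, not how accurate either is. This step by the rule: 0.3 kcal/mol less 5.3 kcal/mol comes to -5.0 kcal/mol, against -4.7 kcal/mol at B3LYP-D3(BJ)/def2-TZVP, 0.3 kcal/mol away, inside the margin. This step's reaction energy is better taken from ωB97M-V/def2-TZVP, which on the same geometries gives +3.9 kcal/mol. Whether the step is uphill or downhill therefore depends on the level.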